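`N#CC[N:2]=[N+:9]=[N-:8].C[C:4](C)=[CH2:6]>>C[C:4]1(C)[N:2](CC#N)[N:9]=[N:8][CH2:6]1`

`N#CC[N:2]=[N+:9]=[N-:8].C[C:4](CO)=[CH2:6]>>C[C@:4]1(CO)[N:2](CC#N)[N:9]=[N:8][CH2:6]1`

As drawn, from left to right, either reaction is a 1,3-dipolar cycloaddition of an azide to an alkene.

Same in the methyl member and the hydroxymethyl member: the azide, cyanomethyl azide, with its three nitrogens N2, N9 and N8 on a methylene that carries the cyano group. N2 is the nitrogen attached to that methylene, N9 the central one with the formal plus charge, N8 the terminal one with the formal minus charge. The alkene in each member has an unsubstituted methylene end, C6, double-bonded to C4, and C4 holds two substituents. The methyl member's alkene is isobutene, with two methyl groups on C4. The hydroxymethyl member's alkene is methallyl alcohol, with one methyl and one hydroxymethyl on C4. That is the one change: a hydrogen of one methyl swapped for a hydroxyl, in a group bonded directly to C4, an atom that takes a new bond. Two bonds form in each reaction: N2-C4 and N8-C6. C4-C6 drops to a single bond, and so does N2-N9. No atom leaves. Each product has a five-membered ring. Its atoms run N2, N9, N8, C6, C4, with a double bond between N9 and N8, and the cyanomethyl group stays on N2. In the hydroxymethyl member's product C4 is a stereocentre, drawn as one enantiomer.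

The kind of energy and the medium stay the same throughout: electronic energy, in the gas phase; gaps of 1.0 kcal/mol or less are left uncalled; no structure is optimised anew for either level: the geometries are those of B3LYP-D3(BJ)/def2-SVP; either member's barrier starts from the separated molecules.

At B3LYP-D3(BJ)/def2-SVP one finds a barrier of 12.2 kcal/mol for the methyl member and of 9.8 kcal/mol for the hydroxymethyl member: the two lie 2.4 kcal/mol apart, and the hydroxymethyl member has the lower barrier.

The methyl member's barrier stands at 18.9 kcal/mol and the hydroxymethyl member's at 17.1 kcal/mol at ωB97M-V/def2-TZVP; the hydroxymethyl member's is the lower by 1.8 kcal/mol.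

With the change of level the methyl member's barrier moves by +6.7 kcal/mol and the hydroxymethyl member's by +7.3 kcal/mol; the gap between the two, counted as the hydroxymethyl member's barrier less the methyl member's, changes from -2.4 kcal/mol to -1.8 kcal/mol, by 0.6 kcal/mol.

Over 490 counted pairs, made of 505 reactions of this class, a barrier's move has a median size of 6.2 kcal/mol, a gap's move one of 0.4 kcal/mol, and eight of ten gaps move by no more than 0.8 kcal/mol; 278 of the pairs have a gap that is called at B3LYP-D3(BJ)/def2-SVP: at ωB97M-V/def2-TZVP the order is kept in 240 of these, turned round in none and too close to call in 38; the count holds this pair too.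

If a further pair of this class is in question, the gap at B3LYP-D3(BJ)/def2-SVP carries over to ωB97M-V/def2-TZVP as it is, within 0.8 kcal/mol in eight cases of ten; a single barrier is another matter: its median move, 6.2 kcal/mol, is at least twice the gap's, 0.4 kcal/mol; these numbers leave aside how near either level comes to the truth.

For this pair the gap's move is 0.6 kcal/mol: within the 0.8 kcal/mol of eight in ten; and the order stands: the lower barrier is the hydroxymethyl member's at B3LYP-D3(BJ)/def2-SVP and at ωB97M-V/def2-TZVP.

How often such an estimate holds was counted on some computed cases of the class; for further cases it may hold less often.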